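In `C/[N:6]=[N+:9](\C)[N-:8]C(=O)C(F)(F)F.C[C:7]([N+](=O)[O-])=[CH2:3]>>C[N:6]1[N:9](C)[N:8](C(=O)C(F)(F)F)[CH2:3][C@@:7]1(C)[N+](=O)[O-]`, the groups on and next to the reacting atoms can be read off the drawing. As drawn, from left to right, this step is a 1,3-dipolar cycloaddition of an azimine to an alkene. The azimine `C/[N:6]=[N+:9](\C)[N-:8]C(=O)C(F)(F)F` is an open chain of three nitrogen atoms, N6, N9 and N8. N6 carries a methyl group and is drawn double-bonded to N9, the middle atom, which carries the second methyl group and a formal positive charge. N8, at the other end of the chain, carries a formal negative charge and a trifluoroacetyl group, whose carbonyl carbon stands directly on it. The alkene `[CH2:3]=[C:7](C)[N+](=O)[O-]` has its double bond between C3 and C7. C3 is a methylene end, with only hydrogen beyond that bond, and C7 carries a methyl group and a nitro group. On the product side stands one molecule, `C[N:9]1[N:8](C(=O)C(F)(F)F)[CH2:3][C@@:7](C)([N+](=O)[O-])[N:6]1C`, a triazolidine: a five-membered ring of three nitrogen atoms and two carbon atoms, in the sequence N6, N9, N8, C3, C7. The new bonds are N6-C7 and N8-C3, one at each end of the nitrogen chain, which puts N6 on the carbon bearing the methyl and nitro groups and N8 on the methylene carbon. N6-N9 drops to a single bond. C7-C3 likewise drops to a single bond. The formal charges on N9 and N8 are gone as well. C7, with four different substituents, is a stereocentre, drawn in one configuration. One set of geometries, optimised at B3LYP-D3(BJ)/def2-SVP, serves both levels; the comparison is of electronic energies in the gas phase; reaction energies are differences between the separate, relaxed molecules of the two sides. At B3LYP/def2-SVP this step's reaction energy is -32.8 kcal/mol; at B3LYP-D3(BJ)/def2-SVP it is -43.0 kcal/mol; the shift is -10.2 kcal/mol. Within the class, over 232 counted steps, the same change of level shifts the reaction energy by -9.4 kcal/mol in the median, by -10.9 kcal/mol to -7.8 kcal/mol in eight of ten; this step, one of those counted, lies inside that span. On a further step of the class, take 9.4 kcal/mol off its reaction energy at B3LYP/def2-SVP to estimate the one at B3LYP-D3(BJ)/def2-SVP, with a margin of 1.6 kcal/mol (how far the span above reaches from its median); what the margin covers is the shift's spread among the counted steps, not the error of either level. For this step the rule yields -32.8 kcal/mol less 9.4 kcal/mol, that is -42.2 kcal/mol; the calculation at B3LYP-D3(BJ)/def2-SVP has -43.0 kcal/mol; 0.8 kcal/mol apart, inside the margin.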